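The forecaster reasoned from `C(NC(c1c(n(-c2ccc(-n3c(=O)c(F)[c:4](cc3)[Cl:2])cc2)nc1)C(F)(F)F)=O)C.c1c[n-:6]nc1>>c1(cnn(c1C(F)(F)F)-c1ccc(-n2c(c(F)[c:4](cc2)-[n:6]2cccn2)=O)cc1)C(=O)NCC.[Cl-:2]` that C4 should be a well activated carbon. The forecaster judged C4 to be the beta carbon of the unsaturated lactam carbonyl. It expected negative charge pushed into the ring to be taken up by the carbonyl oxygen. The fluorine next to C4 was thought to stabilise the developing charge by withdrawing strongly. The electron-poor aryl group on the ring nitrogen should help a little more by dispersing charge. The forecaster thought of the pyrazolide as a delocalised and moderate nucleophile. It judged this bare anion to be more basic than chloride. The forecaster argued that the bound partners would hold much of the electrostatic stabilisation. It concluded that the barrier would neither vanish nor become submerged. The forecaster assumed that chloride would be a good leaving group. It pictured a transition state somewhat early with respect to chloride departure. It expected the forming C4-N6 bond to be fairly long beside a finished bond. It expected C4-Cl2 to stretch only moderately since the ring would absorb the charge while chloride stayed attached.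

The drawing shows an attack of an anionic nucleophile at a halogen-bearing aromatic carbon. As drawn, the six-membered ring of the substrate holds the ring nitrogen, the carbonyl carbon, the fluorine-bearing carbon and C4, which bears the chlorine. That ring nitrogen is joined to a benzene ring, which carries a pyrazole with a trifluoromethyl group and an ethylamide group. In the product, N6 of the pyrazole ring is bonded to C4 and chloride stands alone. C4-N6 forms and C4-Cl2 breaks.

A neural network potential named OrbMol v2 yielded both geometries and energies. Barriers start from the complex of the two partners, in gas-phase electronic energy, save where noted. The calculation arrives at a barrier that comes to 20.8 kcal/mol. The blind guess of 10.0 kcal/mol for the barrier lies 10.8 kcal/mol under the calculated value. The step carries a -29.2 kcal/mol reaction energy from the first minimum to the last, the products staying together as one complex. One initial conformer underlies the barrier.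

Now the structure of the saddle point. Bond orders (Wiberg) and charges are those of GFN2-xTB. The substrate has taken up charge at the saddle point, and the pyrazolide has given up charge at the transition state. The new bond appears in the computed product with C4-N6 measuring 1.41 Å at the path's end. Next comes C4-N6 with a bond order of 0.31 in the transition structure, beside C4-N6 at 2.08 Å in the transition state. The guess of 1.95 Å for C4-N6 is 0.13 Å shorter than the calculated value. For the bond to chlorine, the reference is C4-Cl2 at 1.73 Å at the path's start. Against it stand C4-Cl2 with a bond order of 0.96 at the saddle and C4-Cl2 at 1.75 Å at the saddle point. The guess of 2.02 Å for C4-Cl2 is 0.27 Å longer than the calculated value. The potential was built to copy ωB97M-V with def2-TZVPD. A correction fitted to DFT on similar steps lowered the energy of the saddle point by three tenths of a kcal/mol.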